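The forecaster thought of a small ring rearranging in one concerted move. I write the step down: `C[N:5](N)[C:3]1(C)C[N:8]=[C:7]1N>>C[N:5](N)[C:7]1(N)[N:8]2C[C:3]21C`.

I read the left side atom by atom. The ring has four atoms: C3, a methylene carbon, N8 and C7. N8 and C7 share a double bond. C7 carries an amino group. C3 carries a methyl group and N5. N5 carries a methyl group and an amino group of its own. Now the right side. N5 sits on C7, beside that amino group. N8 is bonded to C3. Two three-membered rings share the C3-N8 bond. I count the changes. N5-C7 forms and C3-N8 forms. C3-N5 breaks. C7-N8 drops to a single bond.

Now the forecaster's road, step by step. The forecaster pictured N8 swinging its lone pair onto C3 and N5 sliding across to C7 in a single move. It reasoned that the fused three-membered rings would make the step strongly uphill. It argued that three bonds reorganising at once should be costly. The forecaster inferred its barrier from those two thoughts. It expected an uphill step to have a transition state resembling the product. It expected C3-N8 to be short there already and N5-C7 somewhat longer but clearly engaged. The forecaster concluded that the transition state would be late.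

I have three questions for the calculation: how high, how long, how far along. I take them in turn.

One convention comes before any energy: unless something else is named, an energy here is an electronic energy at ωB97M-V/def2-TZVP on geometries from B3LYP-D3(BJ)/def2-SVP in the gas phase, and a barrier is counted from the minimum at the reactant end of the path. The calculation locates a saddle point with a single imaginary frequency of 512i cm-1. The step carries a reaction energy of 26.1 kcal/mol in electronic energy between the minima at the two ends of the path at ωB97M-V/def2-TZVP//B3LYP-D3(BJ)/def2-SVP in the gas phase. How high is the pass? On the geometries optimised at B3LYP-D3(BJ)/def2-SVP, the saddle point's and those of the minima on both sides, the barrier in electronic energy above the minimum at the reactant end of the path in the gas phase comes to 83.8 kcal/mol at B3LYP-D3(BJ)/def2-SVP, 89.6 kcal/mol at M06-2X/def2-TZVP and 87.5 kcal/mol at ωB97M-V/def2-TZVP. The blind forecast of 55.0 kcal/mol for the barrier in electronic energy above the minimum at the reactant end of the path at ωB97M-V/def2-TZVP//B3LYP-D3(BJ)/def2-SVP in the gas phase lies 32.5 kcal/mol under the calculated value.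

Now I go to the geometry at the top of the path. N5-C7 is my starting bond. The optimised structure has N5-C7 at 1.63 Å at the transition state. The forecast of 1.95 Å for N5-C7 is 0.32 Å longer than the calculated value. C3-N8 comes next. For the ring closure, the calculation has C3-N8 at 2.04 Å. As to this distance, the forecast of 1.75 Å for C3-N8 is 0.29 Å shorter than the calculated value. I check where both bonds end up. They finish with N5-C7 at 1.45 Å at the product end of the path and C3-N8 at 1.50 Å. For the bond that breaks I note C3-N5 at 1.47 Å at the reactant end of the path and C3-N5 at 2.12 Å at the transition state. C3-N8 at the transition state, 2.04 Å, is shorter than C3-N5, 2.12 Å.

I want a scale for bonds and atoms next. Charges are IAO charges and bond orders are Wiberg bond orders in the IAO basis, at B3LYP-D3(BJ)/def2-SVP. I look at the bonds at the top of the path. Computed, the structure has an N5-C7 bond order of 0.65 at the transition state, a C3-N8 bond order of 0.20 and a C3-N5 bond order of 0.37. The drawn double bond shows a C7-N8 bond order of 1.16. Then the atoms, each at two points. N8 carries -0.40 e on N8 at the reactant end of the path, then -0.55 e on N8 at the transition state. C3 carries 0.10 e on C3 at the reactant end of the path, then 0.21 e on C3 at the transition state. C7 carries 0.22 e on C7 at the reactant end of the path, then 0.31 e on C7 at the transition state.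

How far along is each bond? N5-C7 has made 67% of its change in bond order. Beside it, C3-N8 has made 21% of its change in bond order. For the bond that breaks, C3-N5 has made 63% of its change in bond order. I compare the two forming bonds: N5-C7 is further along than C3-N8 at the transition state. The motion across the pass gives one more view. There, N5-C7 makes up 52% of the stretching of the three forming and breaking bonds in the imaginary mode. For the ring closure, C3-N8 makes up 10% of the stretching of the three forming and breaking bonds in the imaginary mode. My final measure covers all three bonds. The three forming and breaking bonds have made 50% of their change in bond order on average at the transition state, with a synchronicity of 0.71 at the transition state. That brings me to the position of the saddle point on the path. The blind forecast that the transition state would be late does not hold: the saddle point is central.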